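What stands on the reacting atoms? Here is the step as drawn: `c1csc(/[CH:5]=[CH:2]/[CH:8]=[CH2:3])c1.FC(F)[CH:4]=[O:1]>>FC(F)[C@@H:4]1[CH2:3][CH:8]=[CH:2][C@H:5](c2cccs2)[O:1]1`. A thienyl ring sits on C5, the carbon at one end of the diene chain, and the other end is the methylene C3. A difluoromethyl group sits on C4, the aldehyde carbon, which carries O1. As drawn, from left to right, this step is a hetero-Diels-Alder reaction of a diene with a heterodienophile. The bonds that must form are C3-C4 and C5-O1. C4-O1, C5-C2 and C8-C3 drop to single bonds, and C8-C2 rises to a double bond. The product ring has six atoms, O1 among them.

What could be guessed before any energy is known? The forecaster reasoned that the difluoromethyl group would pull electron density from C4. It reasoned that the thienyl ring would donate into the diene. The forecaster judged this pairing favourable. It expected a barrier all the same because the diene would have to take up the s-cis form and lose conjugation with the thienyl ring. It thought the carbonyl pi bond would be strong. For the reaction energy the forecaster reasoned that two sigma bonds would replace two pi bonds. It expected a downhill step that would release less than an all-carbon case because one of those pi bonds would be a carbonyl pi bond.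

How high is the climb, then? A number means nothing until its terms are fixed: what follows is electronic energy at ωB97M-V/def2-TZVP on geometries from B3LYP-D3(BJ)/def2-SVP in the gas phase, with each barrier counted from the separated molecules, wherever nothing else is named. On those terms the climb to the saddle point comes to a barrier of 16.7 kcal/mol above the separated molecules, in electronic energy at ωB97M-V/def2-TZVP//B3LYP-D3(BJ)/def2-SVP in the gas phase. The blind forecast of 24.0 kcal/mol for the barrier in electronic energy above the separated molecules at ωB97M-V/def2-TZVP//B3LYP-D3(BJ)/def2-SVP in the gas phase lies 7.3 kcal/mol over the calculated value.

Is that the only figure a sceptic needs to see? Vibrations come next, and the zero-point correction brings a barrier of 18.7 kcal/mol above the separated molecules, in electronic energy with zero-point energy at ωB97M-V/def2-TZVP//B3LYP-D3(BJ)/def2-SVP in the gas phase. Enthalpy brings a barrier of 17.8 kcal/mol above the separated molecules, in enthalpy at ωB97M-V/def2-TZVP//B3LYP-D3(BJ)/def2-SVP in the gas phase. The harmonic free energy is a separate question, and its answer is a barrier of 32.0 kcal/mol above the separated molecules, in free energy (harmonic, 1 atm) at ωB97M-V/def2-TZVP//B3LYP-D3(BJ)/def2-SVP in the gas phase.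

What of the soft vibrations? The treatment of low modes after Grimme gives each vibration an entropy between that of a harmonic oscillator and that of a free rotor, closer to the rotor the softer the vibration, while zero-point energy and enthalpy stay harmonic. With it the calculation arrives at a barrier of 32.9 kcal/mol above the separated molecules, in free energy (low modes after Grimme, 1 atm) at ωB97M-V/def2-TZVP//B3LYP-D3(BJ)/def2-SVP in the gas phase. The standard state remains to be changed, which leaves a barrier of 30.1 kcal/mol above the separated molecules, in free energy (harmonic, 1 M) at ωB97M-V/def2-TZVP//B3LYP-D3(BJ)/def2-SVP in the gas phase and a barrier of 31.0 kcal/mol above the separated molecules, in free energy (low modes after Grimme, 1 M) at ωB97M-V/def2-TZVP//B3LYP-D3(BJ)/def2-SVP in the gas phase.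

From where is the count taken? The two partners can form a complex, and that zero yields a barrier of 20.1 kcal/mol above the complex of the two partners, in electronic energy at ωB97M-V/def2-TZVP//B3LYP-D3(BJ)/def2-SVP in the gas phase. From the same complex the count with Grimme's low modes yields a barrier of 23.2 kcal/mol above the complex of the two partners, in free energy (low modes after Grimme, 1 atm) at ωB97M-V/def2-TZVP//B3LYP-D3(BJ)/def2-SVP in the gas phase.

Where does the step lead? It leads to a reaction energy that comes to -30.5 kcal/mol between the separate, relaxed molecules of the two sides, in electronic energy at ωB97M-V/def2-TZVP//B3LYP-D3(BJ)/def2-SVP in the gas phase. The blind forecast of -20.0 kcal/mol for the reaction energy in electronic energy between the separate, relaxed molecules of the two sides at ωB97M-V/def2-TZVP//B3LYP-D3(BJ)/def2-SVP in the gas phase lies 10.5 kcal/mol over the calculated value. The path closes with a reaction energy that comes to -25.1 kcal/mol between the minima at the two ends of the path, in electronic energy at ωB97M-V/def2-TZVP//B3LYP-D3(BJ)/def2-SVP in the gas phase. A further figure is a reaction energy that comes to -21.6 kcal/mol between the minima at the two ends of the path, in electronic energy at B3LYP-D3(BJ)/def2-SVP in the gas phase.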